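`[H]/[N:4]=[C:2]([O:6]C)/[C:3](O)=[C:8](\C)N>>C[O:6][C:8](C)(N)[C:3](O)=[C:2]=[NH:4]` The drawn reactant is a methyl imidate whose carbon is joined to an alkene bearing a hydroxyl group at one end and a methyl and an amino group at the other. In the drawn product the methoxy group stands on the former alkene end, and the imidate carbon has become the centre of a ketenimine. One bond forms, C8-O6, and one bond breaks, C2-O6.

In e, and in the order reactant end of the path, transition state, product end, the labelled atoms bear these IAO charges, at B3LYP-D3(BJ)/def2-SVP: C8 0.11, 0.29, 0.32; C3 0.07, 0.00, 0.06; C2 0.32, 0.21, 0.11; O6 -0.37, -0.46, -0.41; N4 -0.50, -0.49, -0.36. C8 is the alkene carbon that carries the methyl and the amino group, and it is the atom that receives the methoxy oxygen; the largest shift toward positive charge among the labelled atoms on the way to the transition state is C8's: 0.18 e. By the transition state about half of the shift in charge on the labelled atoms has taken place.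

The Wiberg bond orders (IAO basis, at B3LYP-D3(BJ)/def2-SVP) of the bonds that change, again at the reactant end of the path, the transition state and the product end: C8-O6 0.00, 0.34, 0.89; C2-O6 0.99, 0.43, 0.01; C3-C8 1.54, 1.07, 0.93; C2-C3 1.09, 1.51, 1.71; C2-N4 1.76, 1.86, 2.07. O6, the methoxy oxygen, is held at the transition state by both C2 and C8, and with C3 these atoms close a ring of four. In that ring, among the bonds that form or break the one furthest along at the transition state is C2-O6, which breaks, at 57% of its change in bond order; the one least far along is C8-O6, which forms, at 38%. A synchronicity of 1 would mean that the bonds that form or break (C8-O6 and C2-O6) have all gone through the same share of their change in bond order at the transition state; it is 0.79, and the bonds that only change their order are not counted in it. Two of the changing bonds end at C8, the new bond to O6 and the alkene bond to the hydroxyl-bearing C3. Added up over the changing bonds that end at one atom, the Wiberg orders at the reactant end of the path, at the transition state and at the product end come to: C8 (C8-O6 and C3-C8): 1.54, 1.41, 1.82, lowest at the transition state. For the passage of the methoxy group from the imidate carbon to the amino-bearing carbon the calculation gives a barrier of 65.4 kcal/mol in electronic energy above the minimum at the reactant end of the path at ωB97M-V/def2-TZVP//B3LYP-D3(BJ)/def2-SVP in the gas phase.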